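`Fc1ccccc1[C:9]#[N+:3][S-:7].c1csc([CH:8]=[CH2:6])n1`

I start with `Fc1ccccc1[C:9]#[N+:3][S-:7]`, the same partner in all six members. On C9 sits an aryl ring with a fluorine next to the point of attachment. C9 is tied to N3, and N3 to the terminal S7, with a formal plus on N3 and a formal minus on S7. The aryl ring is the only group on this chain.

Now the other partner. It is an alkene with two ends. C6 is a bare methylene end in every member. C8 carries one hydrogen and the group that varies. I fix my list now: the thiazol-2-yl member with `c1csc([CH:8]=[CH2:6])n1`, the methoxy member with `CO[CH:8]=[CH2:6]`, the oxazol-2-yl member with `c1coc([CH:8]=[CH2:6])n1`, the methoxycarbonyl member with `COC(=O)[CH:8]=[CH2:6]`, the carbamoyl member with `NC(=O)[CH:8]=[CH2:6]` and the formyl member with `O=C[CH:8]=[CH2:6]`.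

What has to happen? I write the change out for one member: `Fc1ccccc1[C:9]#[N+:3][S-:7].c1csc([CH:8]=[CH2:6])n1>>Fc1ccccc1[C:9]1=[N:3][S:7][C@H:8](c2nccs2)[CH2:6]1`. Two bonds form, C9-C6 and S7-C8. C6-C8 drops to a single bond. C9-N3 is drawn triple on the left and double on the right. The same holds for every member. The drawn product `Fc1ccccc1[C:9]1=[N:3][S:7][C@H:8](c2nccs2)[CH2:6]1` has a five-membered ring with a sulfur bonded to a nitrogen in it. The group that varies ends up on C8, next to S7 in the ring.

Where does the variation sit, then? Directly on a reacting atom. That gives me a way to sort the members: I look at the atom bound to C8. In the methoxy member that atom is an oxygen. In the thiazol-2-yl and oxazol-2-yl members it is a ring carbon flanked by the ring nitrogen and by a ring sulfur or a ring oxygen. In the methoxycarbonyl, carbamoyl and formyl members it is a carbon with a double bond to oxygen. Those three differ in what else that carbon carries: an oxygen with a methyl group, an amino group, a hydrogen. That makes three groups, and I keep them.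

Before any number, I set down what a forecaster expected from these structures. The forecaster reasoned that the dipole would be rather electron-rich and soft. The forecaster argued that the barrier should drop as the alkene became a better electron acceptor, and that it should rise when the alkene was made electron-rich. It reasoned that the group on C8 would be felt fully in the forming S7-C8 bond. The forecaster judged that charge transfer from dipole to alkene would order the set. The forecaster expected that the formyl group would be the strongest acceptor and give the lowest barrier. It reasoned that the methoxycarbonyl group would be a weaker acceptor because its alkoxy oxygen would feed the carbonyl. It reasoned that the carbamoyl group would be weaker still because its nitrogen would donate more strongly. The two ring groups were thought to be mildly withdrawing. The forecaster expected that the thiazol-2-yl group would pull slightly harder than the oxazol-2-yl group. The forecaster expected that the methoxy group would act as a pure donor and give the highest barrier.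

Now I go to the calculation. Energies are given in electronic energy at ωB97M-V/def2-TZVP//B3LYP-D3(BJ)/def2-SVP in the gas phase, unless something else is named, and a barrier is counted from the separated molecules. On the order of the six, the blind forecast that the barriers would rise in the order the formyl member, the methoxycarbonyl member, the carbamoyl member, the thiazol-2-yl member, the oxazol-2-yl member and the methoxy member holds as far as the calculation tells them apart: in rising order of the barrier in electronic energy above the separated molecules at ωB97M-V/def2-TZVP//B3LYP-D3(BJ)/def2-SVP in the gas phase: the methoxycarbonyl member, 5.4 kcal/mol, and the formyl member, 5.7 kcal/mol, and the carbamoyl member, 5.8 kcal/mol, about the same; the oxazol-2-yl member, 7.1 kcal/mol, and the thiazol-2-yl member, 7.7 kcal/mol, about the same; the methoxy member, 9.5 kcal/mol. The barriers of the series cover a range of 4.1 kcal/mol between the lowest and the highest value of the barrier in electronic energy above the separated molecules at ωB97M-V/def2-TZVP//B3LYP-D3(BJ)/def2-SVP in the gas phase in the series.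

I want a second quantity to set beside the barriers. I take one at a time, and I start with the energy of the whole reaction. Does the reaction energy go along with the barrier? In rising order of the reaction energy in electronic energy between the separate, relaxed molecules of the two sides at ωB97M-V/def2-TZVP//B3LYP-D3(BJ)/def2-SVP in the gas phase: the carbamoyl member, -53.8 kcal/mol; the methoxycarbonyl member, -52.1 kcal/mol, and the formyl member, -51.5 kcal/mol, and the methoxy member, -51.3 kcal/mol, and the oxazol-2-yl member, -51.1 kcal/mol, and the thiazol-2-yl member, -51.1 kcal/mol, about the same.

I leave the energies and go to the bonds and the charges. The bond orders are of Wiberg's kind, in the IAO basis and the charges are IAO charges, at B3LYP-D3(BJ)/def2-SVP. The transition state is early in all six members. How far have the two new bonds come? I take one member from each of my three groups. For the carbon with the double bond to oxygen, C9-C6 stands at 29% of its change in bond order at the transition state of the formyl member, and S7-C8 stands at 19% of its change in bond order. On the oxygen-bound side, C9-C6 stands at 31% of its change in bond order at the transition state of the methoxy member, and S7-C8 stands at 19% of its change in bond order. Among the ring groups, C9-C6 stands at 31% of its change in bond order at the transition state of the thiazol-2-yl member, and S7-C8 stands at 22% of its change in bond order.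

Now the charges, one atom at a time. I begin at S7, the terminal atom of the chain. Going down my list, I note S7 with a charge of 0.07 e, S7 with a charge of -0.05 e at the transition state of the methoxy member and S7 with a charge of 0.05 e at the transition state of the oxazol-2-yl member. The other three carry S7 with a charge of 0.08 e at the transition state of the methoxycarbonyl member, S7 with a charge of 0.06 e at the transition state of the carbamoyl member and S7 with a charge of 0.09 e at the transition state of the formyl member. Does the charge on S7 at the transition state go along with the barrier?

Among the six members, in every pair that differs in both, the lower barrier in electronic energy above the separated molecules at ωB97M-V/def2-TZVP//B3LYP-D3(BJ)/def2-SVP in the gas phase goes with the more positive charge on S7 at the transition state; in four further pairs the barrier differs though that charge does not.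

The next atom is C8, the one that bears the group that varies. In rising order of the charge on C8 at the transition state: the carbamoyl member, -0.19 e, and the methoxycarbonyl member, -0.19 e, and the formyl member, -0.18 e, about the same; the oxazol-2-yl member, -0.15 e, and the thiazol-2-yl member, -0.13 e, about the same; the methoxy member, 0.09 e. Does the charge on C8 at the transition state go along with the barrier?

Among the six members, in every pair that differs in both, the lower barrier in electronic energy above the separated molecules at ωB97M-V/def2-TZVP//B3LYP-D3(BJ)/def2-SVP in the gas phase goes with the more negative charge on C8 at the transition state.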